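`C1CC1[N+:6](=[CH2:1])[O-:8].CC(=O)OC[C:7]#[C:3]C`

Notes to self: the ring where the bonds change has five atoms, C1, N6, O8, C7 and C3, in `C1CC1[N+:6](=[CH2:1])[O-:8].CC(=O)OC[C:7]#[C:3]C>>CC(=O)OC[C:7]1=[C:3](C)[CH2:1][N:6](C2CC2)[O:8]1`.

The step drawn here, read from left to right, is a 1,3-dipolar cycloaddition of a nitrone to an alkyne.

Read the left side carefully. C1 is the methylene carbon of the nitrone, double-bonded to N6, and N6 also carries O8 and the cyclopropyl group. In the alkyne, C7 and C3 are the triple-bonded carbons: C7 bears the methylene arm with the acetate ester, and C3 bears the methyl group. Now the right side. C1-C3 forms and O8-C7 forms, and these two new bonds close a five-membered ring. C1-N6 drops to a single bond, and C3-C7 is drawn as the double bond of the new ring. The formal charges on N6 and O8 are gone.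

What I want pinned down is what "the barrier" means for this one saddle point. How high is it above the separated molecules? Where does it land once zero-point energy, enthalpy and free energy come in? How far do the treatment of low modes and the standard state move it? What do other levels say on the same geometries, and what does a continuum solvent do?

The level is ωB97M-V/def2-TZVP//B3LYP-D3(BJ)/def2-SVP in the gas phase, the energies are given in electronic energy and a barrier is counted from the separated molecules, unless something else is named. For this saddle point the calculation finds a barrier of 12.7 kcal/mol at ωB97M-V/def2-TZVP//B3LYP-D3(BJ)/def2-SVP in the gas phase, in electronic energy, above the separated molecules.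

Start from that bare electronic value and walk through the kinds of energy. Zero-point energy is the vibrational energy that a molecule keeps even in its lowest vibrational state. With that term included, the step carries a barrier of 14.1 kcal/mol at ωB97M-V/def2-TZVP//B3LYP-D3(BJ)/def2-SVP in the gas phase, in electronic energy with zero-point energy, above the separated molecules. Enthalpy comes next, with a barrier of 13.5 kcal/mol at ωB97M-V/def2-TZVP//B3LYP-D3(BJ)/def2-SVP in the gas phase, in enthalpy, above the separated molecules. The free-energy entries begin with a barrier of 28.4 kcal/mol at ωB97M-V/def2-TZVP//B3LYP-D3(BJ)/def2-SVP in the gas phase, in free energy (harmonic, 1 atm), above the separated molecules. The low-mode treatment then gives a barrier of 28.3 kcal/mol at ωB97M-V/def2-TZVP//B3LYP-D3(BJ)/def2-SVP in the gas phase, in free energy (low modes after Grimme, 1 atm), above the separated molecules. Switching the standard state brings a barrier of 26.5 kcal/mol at ωB97M-V/def2-TZVP//B3LYP-D3(BJ)/def2-SVP in the gas phase, in free energy (harmonic, 1 M), above the separated molecules. With both changes in place, the entry is a barrier of 26.4 kcal/mol at ωB97M-V/def2-TZVP//B3LYP-D3(BJ)/def2-SVP in the gas phase, in free energy (low modes after Grimme, 1 M), above the separated molecules.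

Now keep the geometries and change the level. On the geometries optimised at B3LYP-D3(BJ)/def2-SVP, the saddle point's and those of the minima on both sides, the barrier in electronic energy above the separated molecules in the gas phase comes to 7.2 kcal/mol at B3LYP-D3(BJ)/def2-SVP, 14.5 kcal/mol at M06-2X/def2-TZVP, 10.6 kcal/mol at PBE0-D3(BJ)/def2-TZVP, 14.8 kcal/mol at ωB97X-D/def2-TZVP and 12.7 kcal/mol at ωB97M-V/def2-TZVP. Set against the geometry's own level, from B3LYP-D3(BJ)/def2-SVP to M06-2X/def2-TZVP//B3LYP-D3(BJ)/def2-SVP the barrier, counted from the separated molecules, rises by 7.3 kcal/mol; both barriers are in electronic energy in the gas phase. Likewise, from B3LYP-D3(BJ)/def2-SVP to PBE0-D3(BJ)/def2-TZVP//B3LYP-D3(BJ)/def2-SVP the barrier, counted from the separated molecules, rises by 3.4 kcal/mol; both barriers are in electronic energy in the gas phase. And for the remaining comparison, from B3LYP-D3(BJ)/def2-SVP to ωB97X-D/def2-TZVP//B3LYP-D3(BJ)/def2-SVP the barrier, counted from the separated molecules, rises by 7.6 kcal/mol; both barriers are in electronic energy in the gas phase.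

Solvent comes last. Going from the gas phase to a conductor-like polarizable continuum model of toluene at B3LYP-D3(BJ)/def2-SVP, in electronic energy, raises the barrier, counted from the separated molecules, by 2.1 kcal/mol. With the other model of that solvent, going from the gas phase to the SMD (solvation model based on density) continuum model of toluene at B3LYP-D3(BJ)/def2-SVP, in electronic energy, raises the barrier, counted from the separated molecules, by 2.6 kcal/mol. For the second solvent, going from the gas phase to a conductor-like polarizable continuum model of acetonitrile at B3LYP-D3(BJ)/def2-SVP, in electronic energy, raises the barrier, counted from the separated molecules, by 3.7 kcal/mol. With its other model, going from the gas phase to the SMD (solvation model based on density) continuum model of acetonitrile at B3LYP-D3(BJ)/def2-SVP, in electronic energy, raises the barrier, counted from the separated molecules, by 3.6 kcal/mol.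

The path ends with the closed ring. The step has a reaction energy of -38.6 kcal/mol at B3LYP-D3(BJ)/def2-SVP in the gas phase, in electronic energy, between the minima at the two ends of the path. The step has a reaction energy of -41.1 kcal/mol at ωB97M-V/def2-TZVP//B3LYP-D3(BJ)/def2-SVP in the gas phase, in electronic energy, between the minima at the two ends of the path.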